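Student: Two small molecules on one line and a ring on the other: what actually happens in this step?

Tutor: Which atoms have to find each other, and what does it take to get them there? Begin with the drawing: `[N-:6]=[N+:9]=[O:5].CC(C)(C)[CH:8]=[CH2:2]>>CC(C)(C)[C@H:8]1[O:5][N:9]=[N:6][CH2:2]1`. The step drawn here, read from left to right, is a 1,3-dipolar cycloaddition of nitrous oxide to an alkene. Partner A is `[N-:6]=[N+:9]=[O:5]`, which bears O5, N6 and N9, and partner B is `[CH2:2]=[CH:8]C(C)(C)C`, which bears C2 and C8.

Read partner A as a chain of three atoms, with N9 in the middle, N6 at one end and O5 at the other. In partner B the double bond joins C8 and C2. C8 carries the tert-butyl group and one hydrogen, while C2 is a methylene end. Now look at the right-hand side. The product is a ring of five atoms, running C8, O5, N9, N6, C2 and back to C8. Two bonds form, O5-C8 and N6-C2, so the ends of the chain close onto the two alkene carbons. Nothing breaks in the drawing. C8-C2 drops to a single bond, and O5-N9 drops to a single bond. The tert-butyl group ends up on the ring carbon bonded to O5.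

That raises three questions. How long are the new bonds at the top of the climb? How far has each come? And does anything stop on the way, some intermediate between the two ends?

At the transition state the reacting atoms form a ring of five atoms, with lengths of 2.14 Å for O5-C8 and 2.00 Å for N6-C2 at the transition state. Compare the finished ring, with O5-C8 measuring 1.45 Å at the product end of the path and N6-C2 measuring 1.47 Å. Charges are IAO charges and bond orders are Wiberg bond orders in the IAO basis, at B3LYP-D3(BJ)/def2-SVP. On that scale the calculation has an O5-C8 bond order of 0.31 at the transition state and an N6-C2 bond order of 0.45. O5-C8 stands at 33% of its change in bond order, and N6-C2 stands at 45% of its change in bond order. On average the two forming bonds stand at 39% of their change in bond order. Placing that point on the path, the transition state is early. Inside the two partners, the same structure has an O5-N9 bond order of 1.38 at the transition state, a C8-C2 bond order of 1.50 and an N6-N9 bond order of 2.09. As for a stop on the way, the path runs in one stage.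

Which partner gives electrons as the ring closes? Partner B has given up 0.18 e of charge at the transition state, and partner A has taken up 0.18 e of charge at the transition state. Among the frontier orbitals, the gap from the HOMO of partner B to the LUMO of partner A at B3LYP-D3(BJ)/def2-SVP, 6.5 eV, is smaller than the gap from the HOMO of partner A to the LUMO of partner B at B3LYP-D3(BJ)/def2-SVP, 9.8 eV.

Now the energy. The setting, unless another is named: electronic energy, ωB97M-V/def2-TZVP//B3LYP-D3(BJ)/def2-SVP, the gas phase, with a barrier measured from the complex of the two partners. How high is the climb? The calculation gives a barrier of 29.7 kcal/mol at ωB97M-V/def2-TZVP//B3LYP-D3(BJ)/def2-SVP in the gas phase, in electronic energy, above the complex of the two partners. What does it cost to bend each partner into shape at the top? Here the electronic distortion energy of partner A at B3LYP-D3(BJ)/def2-SVP in the gas phase, 33.8 kcal/mol, is larger than that of partner B, 8.9 kcal/mol. The 33.8 kcal/mol of electronic energy to distort partner A, the 8.9 kcal/mol of electronic energy to distort partner B and the electronic interaction energy of -21.1 kcal/mol between them add up to the barrier of 21.6 kcal/mol in electronic energy above the separated molecules at B3LYP-D3(BJ)/def2-SVP in the gas phase. Where does the step end? It ends with a -12.3 kcal/mol reaction energy at ωB97M-V/def2-TZVP//B3LYP-D3(BJ)/def2-SVP in the gas phase, in electronic energy, between the minima at the two ends of the path.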